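Look at the molecule on the board, `FC(F)(F)[C:6]1=[CH:2][C@@H:4](F)[O:1]1`. It is a four-membered ring of one oxygen and three carbons. What sits on each ring atom? O1 carries no substituent and is bonded to C4 and C6. C4 carries a fluorine and a hydrogen. C6 carries the trifluoromethyl group and is joined by a double bond to C2, and C2 carries one hydrogen. So the ring oxygen links a carbon that bears fluorine to a carbon that bears the trifluoromethyl group.

What happens to this ring? It opens, in this reaction: `FC(F)(F)[C:6]1=[CH:2][C@@H:4](F)[O:1]1>>FC(F)(F)[C:6](/[CH:2]=[CH:4]/F)=[O:1]`. One bond breaks, O1-C4. O1-C6 rises to a double bond, C2-C4 rises to a double bond, and C6-C2 drops to a single bond. The product is an open chain: C6 holds the trifluoromethyl group and O1, C2 holds a hydrogen, and C4 keeps its fluorine and its hydrogen.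

Now the fork. A second path is drawn as `FC(F)(F)[C:6]1=[CH:2][C@H:4](F)[O:1]1>>FC(F)(F)[C:6](/[CH:2]=[CH:4]\F)=[O:1]`. The two reactants as drawn are mirror images, but either enantiomer can take either path. The bonds are alike on both paths, and the names tell them apart. One is the E-alkene path, ending at `[O:1]=[C:6](/[CH:2]=[CH:4]/F)C(F)(F)F`, and the other is the Z-alkene path, ending at `[O:1]=[C:6](/[CH:2]=[CH:4]\F)C(F)(F)F`. You have three questions in front of you. How far has O1-C4 stretched at each transition state? How high is each barrier? And what goes with the barrier in this pair?

One convention before we look at the saddle points: bond orders are Wiberg bond orders in the IAO basis and charges are IAO charges, at B3LYP-D3(BJ)/def2-SVP.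

Take the E-alkene path. How long is the breaking bond at its saddle point? The optimised structure has O1-C4 at 1.95 Å at the E-alkene transition state, and beside it 0.37 e on C4. Now turn to the Z-alkene path, where the same bond breaks. In the calculation its saddle point has O1-C4 at 2.07 Å at the Z-alkene transition state, and beside it 0.39 e on C4. Where along each path do these two saddle points stand? The transition state is central in both paths.

Now you need energies, and a word on what they mean: what follows is electronic energy at ωB97M-V/def2-TZVP on geometries from B3LYP-D3(BJ)/def2-SVP in the gas phase wherever nothing else is named, with each barrier counted from the reactant at its lowest located minimum. How high is each barrier? From the E-alkene path to the Z-alkene path the barrier in electronic energy above the reactant at its lowest located minimum at ωB97M-V/def2-TZVP//B3LYP-D3(BJ)/def2-SVP in the gas phase goes up by 11.8 kcal/mol, from 20.5 kcal/mol to 32.3 kcal/mol. Put the two paths side by side and, in the calculation, the E-alkene path is favoured over the Z-alkene path, of the paths computed.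

What of the two products? Here the reaction energy in electronic energy between the separate, relaxed molecules of the two sides at ωB97M-V/def2-TZVP//B3LYP-D3(BJ)/def2-SVP in the gas phase on the E-alkene path, -22.8 kcal/mol, is lower than that on the Z-alkene path, -20.4 kcal/mol. A second pair of barriers comes from the functional used for the geometries: the barrier in electronic energy above the reactant at its lowest located minimum at B3LYP-D3(BJ)/def2-SVP in the gas phase on the E-alkene path, 17.7 kcal/mol, is lower than that on the Z-alkene path, 28.7 kcal/mol.

Back to the saddle points, and to the ring oxygen. How does O1 compare across the two? The charge on O1 at the E-alkene transition state, -0.42 e, and that at the Z-alkene transition state, -0.43 e, are about the same. And the O1-C4 distance at the transition state, does it go along with the barrier here?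

In this pair the lower barrier in electronic energy above the reactant at its lowest located minimum at ωB97M-V/def2-TZVP//B3LYP-D3(BJ)/def2-SVP in the gas phase goes with the shorter O1-C4 distance at the transition state.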